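`O=C[C:4](C=O)=[S+:7][O-:2].C[C:9]#[C:1]Br`

We start with the ring of five atoms in which the bonds change: C4, S7, O2, C9 and C1. On the board we write the step as `O=C[C:4](C=O)=[S+:7][O-:2].C[C:9]#[C:1]Br>>C[C:9]1=[C:1](Br)[C:4](C=O)(C=O)[S:7][O:2]1`. The step drawn here, read from left to right, is a 1,3-dipolar cycloaddition of a sulfine (a thiocarbonyl oxide) to an alkyne. In the left partner, C4 carries two formyl groups and is double-bonded to S7. S7 bears O2, with the formal positive charge on S7 and the formal negative charge on O2. In the other partner, C9 carries a methyl group and C1 carries the bromine, with a triple bond between these two carbons.

Reading across the arrow, C4-C1 forms and O2-C9 forms, and these two new bonds close the ring. C4-S7 drops to a single bond. C1-C9 is drawn triple on the left and double on the right. In the ring on the right, C4 bears both formyl groups and is joined to S7 and C1, while O2 links S7 to C9. The bromine stays on C1 and the methyl group stays on C9. The formal charges of the left partner are gone from the right side.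

We take the path from the reactant end, with three things open: the place of the transition state, its height, and how far the forming bonds have come there. We fix the setting, unless another is named: electronic energy, B3LYP-D3(BJ)/def2-SVP, the gas phase, with a barrier measured from the complex of the two partners. Throughout, charges are IAO charges and bond orders are Wiberg bond orders in the IAO basis.

Our eyes go to the two pairs that must join, C4 with C1 and O2 with C9. In the calculation, 2% of the way along the stretch of the path in which the bonds change, the electronic energy at B3LYP-D3(BJ)/def2-SVP in the gas phase lies 11.8 kcal/mol above the complex of the two partners; C4-C1 measures 2.68 Å (bond order 0.05), O2-C9 measures 2.47 Å (0.07).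

Where does the transition state lie? The transition state is reached at 35% of the stretch of the path in which the bonds change.

How high does the path climb to that saddle point? The calculation gives a barrier of 20.0 kcal/mol at B3LYP-D3(BJ)/def2-SVP in the gas phase, in electronic energy, above the complex of the two partners. Beside it stands a barrier of 26.5 kcal/mol at ωB97M-V/def2-TZVP//B3LYP-D3(BJ)/def2-SVP in the gas phase, in electronic energy, above the complex of the two partners.

How far have the two forming bonds come at the transition state? At the transition state the two forming bonds stand, on average, at 28% of their change in bond order; under 40% counts as early and over 60% as late, so it is early; the per cent of the stretch measures something else, the place on the way.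

Along the path the bonds change in one stage.

We go back to the pair C4 and C1 and the pair O2 and C9. On the computed path, 51% of the way along the stretch of the path in which the bonds change, the electronic energy at B3LYP-D3(BJ)/def2-SVP in the gas phase lies 15.0 kcal/mol above the complex of the two partners; C4-C1 measures 2.11 Å (bond order 0.50), O2-C9 measures 1.88 Å (0.57).

The path goes on beyond the point at 51% of that stretch: the energy there is still 68.2 kcal/mol above the minimum at the product end of the path. The step as drawn carries a -53.2 kcal/mol reaction energy at B3LYP-D3(BJ)/def2-SVP in the gas phase, in electronic energy, between the minima at the two ends of the path. The def2-SVP basis is too small for the bonds of oxidised sulfur. B3LYP-D3(BJ)/def2-SVP puts this step's reaction energy too low: on the same geometries ωB97M-V/def2-TZVP gives -49.4 kcal/mol.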